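How far along its path does the saddle point of this step lie, `C[Se@@:8]([CH2:5][C:7](c1ncco1)=[CH2:2])=[O:3]>>C[Se:8][O:3][CH2:2][C:7](c1ncco1)=[CH2:5]`, and where does that place it among the steps of its own class?

Start with the bonds that have to be made and broken: C2-O3 forms, and C5-Se8 breaks.

The step drawn here, read from left to right, is a [2,3]-sigmatropic rearrangement of an allylic sulfoxide or selenoxide (the Mislow-Evans type).

Now walk along the reactant and see what these two changes ask of each atom. The selenium atom Se8 carries three groups as drawn: a methyl group, the oxygen O3 and the methylene carbon C5. The drawing also gives Se8 a defined configuration. C5 is joined to C7, and C7 carries a double bond to C2, a terminal methylene carbon. Counted along the chain through Se8, C5 and C7, the oxygen O3 stands four bonds away from C2, and C2 is the carbon that it is bonded to in the product.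

Next, look at what sits on the reacting atoms. C7 is the one substituted carbon of the allyl unit: it bears an oxazole ring, attached through the ring carbon that lies between the ring nitrogen and the ring oxygen. This five-membered ring has no other substituent. C2 and C5 each carry two hydrogens, and the methyl group stays on Se8 from one end of the step to the other.

Now read the product. O3 bridges C2 and Se8, and Se8 has just two neighbours, the methyl group and O3, with no configuration left to draw. Se8-O3 drops to a single bond. C2-C7 drops to a single bond as well, and C7-C5 rises to a double bond. C5 is now the terminal methylene carbon, and the oxazole ring still stands on C7 with all its bonds as drawn. At the saddle point, the reacting atoms O3, Se8, C5, C7 and C2 form a ring of five atoms.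

How far have C2-O3 and C5-Se8 come when the path crosses that saddle point?

A bond's progress is the share made of its change in Wiberg bond order from end to end of the path; the energies, electronic, in the gas phase, at B3LYP-D3(BJ)/def2-SVP, count from the minimum at the reactant end of the path. This step's barrier is 9.2 kcal/mol and its reaction energy -16.0 kcal/mol. The saddle point has C2-O3 at 2.04 Å (bond order 0.38) and C5-Se8 at 2.41 Å (bond order 0.48). At the saddle point the two forming and breaking bonds have come 39% of their way on the mean; its class, 43 steps computed alike, has a median of 45%, with eight of ten from 39% to 48%: this step lies at the lower edge of that span, within a point of its end. Cut in two at their median reaction energy, -10.6 kcal/mol, these steps part so: the more downhill half has its saddle points at a median of 42%, the other half at 47%: in this class the bonds have come less far at the saddle points of the more downhill steps; this step is of the more downhill half. Beside two other classes computed alike, from the most downhill on, each with its median reaction energy and the median of how far the bonds have come at its saddle points: 85 steps of the kind a hydride shift from boron to carbon in the Lewis adduct of a borane and a carbonyl compound: -37.5 kcal/mol, 10%; this step's own class, 43 steps: -10.6 kcal/mol, 45%; 144 steps of the kind a loss of carbon dioxide from a 1,3,4-oxathiazol-2-one to a nitrile sulfide: +8.4 kcal/mol, 62%. Eight of ten or more of the steps of this step's class keep within 6 points of its median; allow for as much on a next step of the class; less far the more downhill that next step is. At the more reliable ωB97M-V/def2-TZVP the median reaction energy for this step's class would be about -2 kcal/mol in place of -10.6 kcal/mol. At ωB97M-V/def2-TZVP the median reaction energy for the loss of carbon dioxide from a 1,3,4-oxathiazol-2-one to a nitrile sulfide would be about +17 kcal/mol in place of +8.4 kcal/mol.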